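As drawn, the diene `[CH2:5]=[CH:4][C:6](=[CH2:3])F` carries a fluorine on its inner carbon C6, while its two methylene ends, C3 and C5, bear only hydrogens. In the partner `CO[C:8]1=[CH:7]CCC1=O`, a five-membered ring, C8 bears the methoxy group and is bonded to the carbonyl carbon, and C7 is bonded to a ring methylene group. Two bonds form, C5-C8 and C3-C7. In the same step C4-C6 rises to a double bond, while C3-C6, C4-C5 and C7-C8 drop to single bonds, and C8 ends in `CO[C@]12CC=C(F)C[C@H]1CCC2=O` as a carbon with four non-hydrogen neighbours. At the transition state the reacting atoms form a ring of six atoms, in the exo shape.

The forecaster reasoned that the ketone makes the ring double bond receptive to the diene. It reasoned that the methoxy group pushes electron density back into that double bond and should offset part of this help. The fluorine was thought to leave the diene close to a plain butadiene in reactivity. Building the fully substituted carbon at C8 was expected to add to the cost, so the barrier should lie somewhat above that of an unsubstituted pair. For the reaction energy, the forecaster argued that two pi bonds are exchanged for two sigma bonds, and it expected the fully substituted carbon to take back a small part of that release.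

On conventions, the level is ωB97M-V/def2-TZVP//B3LYP-D3(BJ)/def2-SVP in the gas phase and the energies are given in electronic energy, unless something else is named; a barrier is counted from the separated molecules. For the saddle point the calculation finds a 23.3 kcal/mol barrier in electronic energy above the separated molecules at ωB97M-V/def2-TZVP//B3LYP-D3(BJ)/def2-SVP in the gas phase. The blind forecast of 24.0 kcal/mol for the barrier in electronic energy above the separated molecules at ωB97M-V/def2-TZVP//B3LYP-D3(BJ)/def2-SVP in the gas phase was 0.7 kcal/mol too high, which counts as a hit. Across the whole step there is a -39.5 kcal/mol reaction energy in electronic energy between the separate, relaxed molecules of the two sides at ωB97M-V/def2-TZVP//B3LYP-D3(BJ)/def2-SVP in the gas phase. As to this second quantity, the blind forecast of -36.0 kcal/mol for the reaction energy in electronic energy between the separate, relaxed molecules of the two sides at ωB97M-V/def2-TZVP//B3LYP-D3(BJ)/def2-SVP in the gas phase was 3.5 kcal/mol too high.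

The same saddle point can be quoted in other kinds of energy. With vibrational zero points included it becomes a 24.7 kcal/mol barrier in electronic energy with zero-point energy above the separated molecules at ωB97M-V/def2-TZVP//B3LYP-D3(BJ)/def2-SVP in the gas phase. The enthalpy of activation is the difference in enthalpy between the transition state and the reactants, that is, the electronic energy with zero-point and thermal terms added. Here it amounts to a 24.0 kcal/mol barrier in enthalpy above the separated molecules at ωB97M-V/def2-TZVP//B3LYP-D3(BJ)/def2-SVP in the gas phase. The next kind is a 38.2 kcal/mol barrier in free energy (harmonic, 1 atm) above the separated molecules at ωB97M-V/def2-TZVP//B3LYP-D3(BJ)/def2-SVP in the gas phase. Treating the low modes differently yields a 38.6 kcal/mol barrier in free energy (low modes after Grimme, 1 atm) above the separated molecules at ωB97M-V/def2-TZVP//B3LYP-D3(BJ)/def2-SVP in the gas phase, and changing the standard state yields a 36.7 kcal/mol barrier in free energy (low modes after Grimme, 1 M) above the separated molecules at ωB97M-V/def2-TZVP//B3LYP-D3(BJ)/def2-SVP in the gas phase.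

Turning to the level of theory, with the saddle point and the minima on both sides kept as optimised at B3LYP-D3(BJ)/def2-SVP, the barrier in electronic energy above the separated molecules in the gas phase comes to 13.9 kcal/mol at B3LYP-D3(BJ)/def2-SVP, 24.8 kcal/mol at B3LYP/6-31G(d), 16.5 kcal/mol at PBE0-D3(BJ)/def2-TZVP and 23.3 kcal/mol at ωB97M-V/def2-TZVP. Against the geometry's own level, going from B3LYP-D3(BJ)/def2-SVP to B3LYP/6-31G(d)//B3LYP-D3(BJ)/def2-SVP, in electronic energy in the gas phase, raises the barrier, counted from the separated molecules, by 10.9 kcal/mol. Likewise, going from B3LYP-D3(BJ)/def2-SVP to PBE0-D3(BJ)/def2-TZVP//B3LYP-D3(BJ)/def2-SVP, in electronic energy in the gas phase, raises the barrier, counted from the separated molecules, by 2.6 kcal/mol.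

The continuum media come at the end. For toluene, going from the gas phase to the SMD (solvation model based on density) continuum model of toluene at B3LYP-D3(BJ)/def2-SVP, in electronic energy, raises the barrier, counted from the separated molecules, by 1.2 kcal/mol. For acetonitrile, going from the gas phase to the SMD (solvation model based on density) continuum model of acetonitrile at B3LYP-D3(BJ)/def2-SVP, in electronic energy, raises the barrier, counted from the separated molecules, by 1.3 kcal/mol.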